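A: The step as drawn is `C(C(F)(F)F)O[C@](C1=C(C(C)=O)CN2N1C([C@@H](NC(/C(=N\OC)c1nc(sc1)N)=O)C2)=O)([O-:4])[NH2+:5]CCC.c1ccc[nH:2][c:3]1=[O:9]>>C(N[C@H]1CN2CC(C(=O)C)=C([C@]([OH:4])(OCC(F)(F)F)[NH:5]CCC)N2C1=O)(=O)/C(=N\OC)c1nc(sc1)N.[OH:9][c:3]1cccc[n:2]1`. The forecaster reasoned at once that the pyridone should act as a shuttle with two functions.

B: What stands on each partner?

A: The substrate has a positive N5 bearing H5 and a negative O4 on the same carbon. The pyridone has H2 on N2 and O9 on C3. O4-H2 and H5-O9 form, while N5-H5 and N2-H2 break.

B: What did the forecaster make of the energy?

A: The forecaster argued that separated charges should be very costly in the gas phase. It reasoned that the trifluoroethoxy group and the unsaturated ring should soften the alkoxide only slightly. Neutralising the charges was expected to make the step strongly downhill even after the small cost of the tautomer change. The forecaster concluded that a shallow, high-energy well in the reactants should set the height of the barrier.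

B: And the transition state?

A: The forecaster pictured an asynchronous one. It reasoned that H2 should move to O4 ahead of the other proton because that oxygen should be the most basic site. The forecaster thought that pyridonate character should then pull H5 from N5.

B: Where would that leave H5?

A: H5 should sit nearer to N5 than to O9. The N5-H5 bond should be clearly stretched. The forecaster inferred an early transition state from a step expected to run downhill.

B: What does the calculation have?

A: The change drawn is a proton relay by way of 2-pyridone which converts a zwitterionic tetrahedral adduct into the neutral form.

The source of structures and energies is OrbMol v2 (a neural network potential).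

Gas-phase electronic energy is meant, counted from the reactant-side minimum; at the reactant end the molecules lie together as a single complex.

B: How do the two sides compare?

A: The step has a reaction energy of -0.3 kcal/mol, between the two end minima, the products lying together as one complex. At this level, and between these minima, the step is less downhill than the forecaster expected.

B: How high is the saddle point?

A: It stands at a barrier of 6.6 kcal/mol. The blind forecast of 2.0 kcal/mol for the barrier came out 4.6 kcal/mol too low. The barrier counts from one arrangement and conformer of the partners, and a lower one is not ruled out.

B: Now the bonds to hydrogen. Take H2.

A: The bond orders are of Wiberg's kind, from GFN2-xTB. The reactant has N2-H2 at 1.05 Å at the start of the path. The saddle point has an N2-H2 length of 1.35 Å in the transition structure and O4-H2 at 1.15 Å at the transition state. Their bond orders come to a bond order of 0.36 for N2-H2 and a bond order of 0.50 for O4-H2. The product has O4-H2 measuring 1.00 Å at the product end.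

B: And H5 on the nitrogen side?

A: The reactant shows N5-H5 measuring 1.05 Å at the start of the path, and the saddle point shows N5-H5 measuring 1.12 Å in the transition structure. The guess of 1.18 Å for N5-H5 ended up 0.06 Å too long. The same bond carries a bond order of 0.65 for N5-H5. Set against the other nitrogen, N2-H2 at the saddle, 1.35 Å, is longer than N5-H5, 1.12 Å.

B: What of the oxygen side, at O9?

A: The saddle point has a bond order of 0.23 for H5-O9 at the saddle and a bond order of 1.37 for O9-C3. The product has H5-O9 at 1.00 Å at the path's product end. The saddle point has an H5-O9 separation of 1.43 Å in the transition state. The guess of 1.38 Å for H5-O9 was 0.05 Å too short. The potential stands in for ωB97M-V with def2-TZVPD. The energy of the saddle point was lowered by three tenths of a kcal/mol, a correction fitted to DFT on related steps. The electronic energies contain no zero-point energy, and a hydrogen moves in this step. A hydrogen bond that is not drawn joins a hydrogen on nitrogen of the substrate to a carbonyl oxygen of the substrate at the start and at the saddle point.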